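What barrier does this step have in each of two kinds of calculation, and what should I allow for on a next step of the same kind?

Start from the drawing: `[H]/[N:9]=[CH:4]/[CH2:5][C:8](N)(O)[OH:1]>>N[C:8](O)=[O:1].[NH2:9][CH:4]=[CH2:5]`. The steps of one class all share one pattern of changing bonds between the same elements; in this step a hydrogen-nitrogen bond forms, a carbon-carbon bond breaks, a hydrogen-oxygen bond breaks, a carbon-carbon single bond becomes a double bond, a carbon-oxygen single bond becomes a double bond and a carbon-nitrogen double bond becomes a single bond; the members are steps that start from one molecule, taken from a public data set and computed anew. In the steps of one class the same bonds change and the same ones share an atom; the members have at most 10 non-hydrogen atoms.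

Now look at what sits on the reacting atoms. The reactant is one open chain of three carbons, C4, C5 and C8. At one end stands an imine unit: C4 bears one hydrogen and a double bond to N9, and N9 bears one hydrogen. C5 is a methylene group between C4 and C8. At the other end, C8 bears an amino group and two hydroxyl groups, and O1-H1 belongs to one of those hydroxyl groups. With those groups in view, the labels can be put on the changes. The hydrogen H1 passes from O1 to N9: the O1-H1 bond breaks and the N9-H1 bond forms. C8-C5 breaks, which splits the chain into two molecules. C8-O1 rises to a double bond, C5-C4 rises to a double bond, and C4-N9 drops to a single bond. At the saddle point, H1, O1, C8, C5, C4 and N9 form a ring of six atoms. The piece holding C8 is carbamic acid, with O1 as its carbonyl oxygen; the piece holding C4 and C5 is vinylamine, with N9 now bearing two hydrogens.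

Electronic energies in the gas phase, barriers from the minimum at the reactant end of the path; both levels on geometries from B3LYP-D3(BJ)/def2-SVP. This step's barrier reads 23.3 kcal/mol at B3LYP-D3(BJ)/def2-SVP and 28.0 kcal/mol at ωB97M-V/def2-TZVP, a move by +4.7 kcal/mol. Its class, 31 steps computed alike, has a median of +5.1 kcal/mol for that change, with eight of ten from +3.4 kcal/mol to +7.3 kcal/mol: this step lies inside that span. Take the barrier at B3LYP-D3(BJ)/def2-SVP of a next step computed alike and add the median of its class; the barrier at ωB97M-V/def2-TZVP should lie within 2.2 kcal/mol of that: the sum lay that near in eight of ten or more of the steps counted. Left as it stands, this step's 23.3 kcal/mol at B3LYP-D3(BJ)/def2-SVP lies 4.7 kcal/mol from its barrier at ωB97M-V/def2-TZVP; once the median is added the distance is 0.4 kcal/mol (the sum: 28.4 kcal/mol): within the allowance. This step belongs to the 31 steps counted.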